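Let us begin with what the forecaster can see: the two structures, the bonds that change, the level, the medium and the question put to it, and none of the numbers of the calculation. We start from the same place and write the step on the board: `COC(=O)[C:4]#[N+:9][N-:1]C.C[Si](C)(C)[C:6]#[CH:2]>>COC(=O)[c:4]1[n:9][n:1](C)[c:6]([Si](C)(C)C)[cH:2]1`. As drawn, from left to right, this step is a 1,3-dipolar cycloaddition of a nitrile imine to an alkyne. Partner A is `C[N-:1][N+:9]#[C:4]C(=O)OC`, which bears N1, C4 and N9, and partner B is `[CH:2]#[C:6][Si](C)(C)C`, which bears C2 and C6.

Let us read the drawing together, slowly. In partner A the chain runs from C4 through N9 to N1. C4 carries the ester group, N9 bears the formal positive charge, and N1 bears the formal negative charge and a methyl group. In partner B a triple bond joins C6 and C2, with the trimethylsilyl group on C6 and a hydrogen on C2. Two bonds must form, C4-C2 and N1-C6, and a five-membered ring closes through C4, N9, N1, C6 and C2.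

Now we walk through the forecaster's reasoning. The forecaster reasoned that the ester group on C4 should pull electron density from the dipole and make it a good acceptor toward the alkyne. The forecaster argued that C2 should be the electron-richer end of the alkyne and the natural partner for C4, though that polarity is probably mistaken: in a silyl alkyne the electron-richer end is usually the silicon-bearing carbon, here C6. The forecaster reasoned that the silyl group on C6 should keep N1-C6 stretched past C4-C2 at the transition state. The forecaster pictured one length for each forming bond on that footing. The forecaster inferred its barrier from the pairing of an ester-bearing dipole with a silyl alkyne. The forecaster concluded that the large exothermicity and the long forming bonds should place the transition state early.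

With that reasoning on the board, we turn to the energies. Barriers are counted from the complex of the two partners; unless something else is named they are given in electronic energy, in the gas phase, at ωB97M-V/def2-TZVP//B3LYP-D3(BJ)/def2-SVP. How high is the climb from the complex to the saddle point? The barrier in electronic energy above the complex of the two partners in the gas phase, always with the saddle point and the minima on both sides as optimised at B3LYP-D3(BJ)/def2-SVP, comes to 6.8 kcal/mol at B3LYP-D3(BJ)/def2-SVP, 5.7 kcal/mol at B3LYP-D3(BJ)/6-31G(d), 8.1 kcal/mol at B3LYP-D3(BJ)/def2-TZVP, 9.6 kcal/mol at ωB97X-D/def2-SVP and 10.0 kcal/mol at ωB97M-V/def2-TZVP. The blind forecast of 12.0 kcal/mol for the barrier in electronic energy above the complex of the two partners at ωB97M-V/def2-TZVP//B3LYP-D3(BJ)/def2-SVP in the gas phase came out 2.0 kcal/mol too high, which counts as a hit.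

The saddle point itself carries a single imaginary frequency of 313i cm-1, and the path runs in one stage. Let us split it into its two partners and look at each one alone. Partner A asks for 9.9 kcal/mol of electronic energy to distort partner A into its transition-state shape at B3LYP-D3(BJ)/def2-SVP in the gas phase. Partner B asks for 2.9 kcal/mol of electronic energy to distort partner B into its transition-state shape at B3LYP-D3(BJ)/def2-SVP in the gas phase. Set against these is an electronic interaction energy of -13.1 kcal/mol between the two distorted partners at the transition state at B3LYP-D3(BJ)/def2-SVP in the gas phase. For the full step we write down a reaction energy of -105.1 kcal/mol in electronic energy between the minima at the two ends of the path at ωB97M-V/def2-TZVP//B3LYP-D3(BJ)/def2-SVP in the gas phase.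

Now the geometry, one forming bond at a time, and we take the carbon-carbon contact to begin with. The optimised saddle point has C4-C2 measuring 2.23 Å at the transition state. The forecast of 2.20 Å for C4-C2 came out 0.03 Å too short, which counts as a hit. The carbon-nitrogen contact is the other one to look at. In the same structure we find N1-C6 measuring 2.72 Å. The forecast of 2.55 Å for N1-C6 came out 0.17 Å too short. Both contacts close up in the product, and we mark that end of the board too. The path finishes with C4-C2 measuring 1.42 Å at the product end of the path and N1-C6 measuring 1.38 Å.

Lengths leave open how much bonding is there, so we switch scale. Bond orders are Wiberg bond orders in the IAO basis and charges are IAO charges, at B3LYP-D3(BJ)/def2-SVP. On that scale the saddle point shows C4-C2 with a bond order of 0.24 at the transition state and N1-C6 with a bond order of 0.12. In the partners' own frameworks we find N9-N1 with a bond order of 1.55, C4-N9 with a bond order of 1.96 and C2-C6 with a bond order of 2.67.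

Next we watch the motion at the saddle point. Of the stretching of the two forming bonds in the imaginary mode, C4-C2 makes up 88%. Along the path C4-C2 changes before N1-C6.

How far has the step come at the saddle point? C4-C2 has covered 18% of the way to its product bond order at the transition state, and N1-C6 has covered 9% of the way to its product bond order. The two forming bonds have made 14% of their change in bond order on average. Alongside that figure stands a synchronicity of 0.68 at the transition state. The blind forecast that the transition state would be early holds: the saddle point is early.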